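I start with what the forecaster could see. It had the two drawn structures, the list of bonds that change, and the question. It had no energy, no length and no bond order from any calculation.

I read the same drawing. The reactant is `C[C:8](C[C@@H:1](C)[C:9](=O)O)=[O:4]`. C1 carries a methyl group and the acid carbon C9. One methylene group links C1 to the ketone carbon C8, and C8 is double-bonded to O4. The product is `C[C@:8]1([O:4][C:9](=O)O)C[C@H:1]1C`. Here C1, the methylene carbon and C8 make a ring of three atoms. O4 now sits between C8 and C9.

I list the changes. C1-C8 forms. C9-O4 forms. C1-C9 breaks. C8-O4 drops to a single bond. The reacting atoms C1, C8, O4 and C9 close a ring of four atoms at the transition state. The acid group moves from carbon to oxygen within one molecule, and the small ring closes in the same step.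

Now the forecaster's reasoning. The forecaster reasoned that nothing outside the molecule assists the shift. It reasoned that the carbon-carbon bond to be cut is strong and unpolarised. A transition state with several partial bonds was expected, and the barrier should therefore be very high. The forecaster thought that building the small ring and giving up the ketone would be costly, so the saddle point should lie toward the product side. Both forming bonds were expected to be fairly advanced there. The ring-closing bond should be stretched beyond a finished bond yet clearly engaged. The forecaster argued that the bond to oxygen should be the tighter of the two, since it pictured the ketone oxygen as nucleophilic and the acid carbon as electrophilic.

I turn to the calculation, geometry before energy. I take the ring-closing bond. The optimised saddle point has C1-C8 measuring 1.89 Å at the transition state. The forecast of 2.05 Å for C1-C8 came out 0.16 Å too long. For reference, the finished ring shows C1-C8 measuring 1.51 Å at the product end of the path.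

Then the bond to oxygen. The same structure has C9-O4 measuring 1.55 Å at the transition state. On this distance, the forecast of 1.95 Å for C9-O4 came out 0.40 Å too long. In the finished product I find C9-O4 measuring 1.33 Å at the product end of the path.

The bond that breaks is next. It begins with C1-C9 measuring 1.52 Å at the reactant end of the path, and at the saddle point I read C1-C9 measuring 1.97 Å at the transition state. The motion across the saddle point has a single imaginary frequency of 798i cm-1. Within that mode, of the stretching of the three forming and breaking bonds in the imaginary mode, C1-C9 makes up 49%.

How far has each bond come? I need a convention for that: the bond orders are of Wiberg's kind, in the IAO basis and the charges are IAO charges, at B3LYP-D3(BJ)/def2-SVP. With it, C1-C8 has made 38% of its change in bond order at the transition state, and C9-O4 has made 60% of its change in bond order. For the breaking bond, C1-C9 has made 52% of its change in bond order. The old carbonyl bond shows a bond order of 1.12 for C8-O4. Across the set, the three forming and breaking bonds have made 50% of their change in bond order on average. The computed measure of evenness is a synchronicity of 0.88 at the transition state, and the path runs in one stage. Where does that put the saddle point along the path? The blind forecast that the transition state would be late does not hold: the saddle point is central.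

The energy is left. One convention for it: the level is ωB97M-V/def2-TZVP//B3LYP-D3(BJ)/def2-SVP in the gas phase and the energies are given in electronic energy, unless something else is named; a barrier is counted from the minimum at the reactant end of the path. Between the two ends the calculation gives a reaction energy of 17.5 kcal/mol in electronic energy between the minima at the two ends of the path at ωB97M-V/def2-TZVP//B3LYP-D3(BJ)/def2-SVP in the gas phase. How high is the climb? I arrive at a barrier of 87.8 kcal/mol in electronic energy above the minimum at the reactant end of the path at ωB97M-V/def2-TZVP//B3LYP-D3(BJ)/def2-SVP in the gas phase. Against that number, the blind forecast of 62.0 kcal/mol for the barrier in electronic energy above the minimum at the reactant end of the path at ωB97M-V/def2-TZVP//B3LYP-D3(BJ)/def2-SVP in the gas phase came out 25.8 kcal/mol too low.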